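Let us start with what the forecaster could see and what it could not. It saw the two drawn structures, the list of bonds that change, and the method; it saw no energy and no length. You can look at the same things now. The starting material is `C/[CH:1]=[C:7](/C)O[CH2:2][CH:6]=O`, and what comes out is `C[C@@H:1]([CH:6]=O)[C@:7]1(C)O[CH2:2]1`. Read the labels with me. C2 is the methylene carbon next to the ether oxygen, C6 is the aldehyde carbon, and C1 and C7 are the two carbons of the double bond, with C7 carrying the oxygen. C2-C6 breaks. C6-C1 forms. C2-C7 forms, and that closes a three-membered ring of C2, C7 and the oxygen. The formyl group has moved from C2 to C1.

What did the forecaster make of this? The forecaster pictured the double bond attacking C6 through C1, with the electrons of the breaking bond expected to go to C2. It reasoned that C2 would then bond to a C7 bearing positive character. The forecaster thought that the product should lie well above the starting material, since an epoxide is built. The forecaster concluded that the transition state would come late, with the epoxide expected to be largely in place. On the barrier, the forecaster argued that cleaving a carbon-carbon single bond while building a small ring should be costly. It thought that the oxygen and the methyl group on C7 would help somewhat. For the geometry, the forecaster expected the breaking bond to be clearly stretched, and it expected the ring-closing bond to be already fairly short.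

Now to the calculation, beginning with the geometry. The reacting atoms C1, C7, C2 and C6 form a ring of four atoms at the saddle point. How long is the ring-closing contact there? The optimised structure has C2-C7 at 1.95 Å at the transition state, against C2-C7 at 1.47 Å at the product end of the path. On this distance, the blind forecast of 2.00 Å for C2-C7 at the transition state is 0.05 Å longer than the calculated value and counts as a hit. And the bond that is given up? It starts with C2-C6 at 1.52 Å at the reactant end of the path, and the saddle point shows C2-C6 at 1.98 Å at the transition state. The forecast of 2.10 Å for C2-C6 is 0.12 Å longer than the calculated value and counts as a hit. The third bond stands at a different value: C6-C1 at the transition state, 1.63 Å, is shorter than C2-C6, 1.98 Å.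

How far has each bond come? A word on terms: by bond order is meant the Wiberg bond order in the IAO basis, by charge the IAO charge, at B3LYP-D3(BJ)/def2-SVP. By that count, C6-C1 has covered 79% of the way to its product bond order at the transition state, while C2-C6 has covered 47% of the way to its product bond order. For the ring closure, C2-C7 has covered 26% of the way to its product bond order. Take the three as a set: on average the three forming and breaking bonds stand at 51% of their change in bond order. As to where the saddle point sits on the path, the blind forecast that the transition state would be late does not hold: the saddle point is central.

You can also look at C7 itself. The computed charges are 0.18 e on C7 at the reactant end of the path and 0.38 e on C7 at the transition state.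

That leaves the energy, and you need the convention for it: the level is ωB97M-V/def2-TZVP//B3LYP-D3(BJ)/def2-SVP in the gas phase and the energies are given in electronic energy, unless something else is named; a barrier is counted from the minimum at the reactant end of the path. The two ends of the path are joined by a reaction energy of 0.1 kcal/mol in electronic energy between the minima at the two ends of the path at ωB97M-V/def2-TZVP//B3LYP-D3(BJ)/def2-SVP in the gas phase. At this level, the two ends lie closer in energy than the forecaster expected when it put the product well above the starting material. How high is the climb between them? The calculation finds a 64.5 kcal/mol barrier in electronic energy above the minimum at the reactant end of the path at ωB97M-V/def2-TZVP//B3LYP-D3(BJ)/def2-SVP in the gas phase. Set against that number, the blind forecast of 45.0 kcal/mol for the barrier in electronic energy above the minimum at the reactant end of the path at ωB97M-V/def2-TZVP//B3LYP-D3(BJ)/def2-SVP in the gas phase lies 19.5 kcal/mol under the calculated value.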